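The starting molecule is a carboxylic acid whose neighbouring carbon carries two methyl groups and a hydroperoxy group; the product is a three-membered ring of two carbons and one oxygen, with the hydroperoxy group now on the carbon that holds the hydroxyl group.
`C[C:7](C)([O:4]O)[C:9](O)=[O:5]>>C[C:7]1(C)[O:5][C@:9]1(O)[O:4]O`
C9-O4 forms, C7-O5 forms and C7-O4 breaks, and the reacting atoms make a ring of four atoms at the transition state.

The IAO charges on the labelled atoms, at B3LYP-D3(BJ)/def2-SVP, in e, each at the reactant end of the path, at the transition state and at the product end: C9 0.51, 0.55, 0.54; O5 -0.44, -0.58, -0.42; C7 0.20, 0.27, 0.20; O4 -0.23, -0.25, -0.23.
O5 is the carbonyl oxygen of the acid group and becomes the ring oxygen of the product; at the transition state O5 is more negative than at the reactant end of the path, by 0.14 e, and than at the product end, by 0.16 e.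
Summed without regard to sign, the charge on the labelled atoms is larger at the transition state than at either end of the path.

Again reactant end, transition state, product end of the path: the Wiberg orders (IAO basis, at B3LYP-D3(BJ)/def2-SVP) of the bonds that change: C9-O4 0.03, 0.71, 0.93; C7-O5 0.05, 0.26, 0.85; C7-O4 0.94, 0.18, 0.04; C9-O5 1.81, 1.33, 0.96.
C7 is the carbon with the two methyl groups, O4 is the inner oxygen of the hydroperoxy group, and O5 is the oxygen that closes the ring onto C7; among the bonds that form or break the one furthest along at the transition state is C7-O4, which breaks, at 84% of its change in bond order; the one least far along is C7-O5, which forms, at 26%.
C9 is the carboxyl carbon, the new home of the hydroperoxy group, and the transition state has a single imaginary frequency of 309i cm-1; of the stretching of the three forming and breaking bonds in that mode C9-O4 makes up the largest share, 44%.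
The Wiberg orders of an atom's own changing bonds, summed at the reactant end of the path, then at the transition state, then at the product end: O5 (C7-O5 and C9-O5): 1.86, 1.59, 1.81, with its lowest value at the transition state.
Lowest at the transition state, by 0.10 or more against both ends, in 95, neither lowest nor highest by that much in 5, highest in 0: that is how the sum of the orders of an atom's changing bonds stands in every 100 labelled atoms, in the steps computed for this set as this one was, that have two or more such bonds and are more negative at the transition state than at either end of the path; O5 is among the 95 with the lowest sum at the transition state.
For this move of the hydroperoxy group from C7 to C9 the calculation gives a barrier in electronic energy above the minimum at the reactant end of the path at ωB97M-V/def2-TZVP//B3LYP-D3(BJ)/def2-SVP in the gas phase that comes to 70.5 kcal/mol.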